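The forecaster thought at once of a six-atom shift. I follow that thought from the structures. The reactant is `C=COCC#CCCC`. With labels it is `CCC[C:7]#[C:3][CH2:2][O:8][CH:9]=[CH2:1]`. An oxygen, O8, joins a vinyl group and a methylene group. The methylene carbon C2 sits next to a triple bond, C3 to C7. C7 carries the propyl chain. The vinyl end is C1.

What must change? C1-C7 forms. O8-C2 breaks. C9-O8 rises to a double bond. C2-C3 rises to a double bond. C1-C9 drops to a single bond. C3-C7 drops to a double bond. The product is `[CH2:2]=[C:3]=[C:7]([CH2:1][CH:9]=[O:8])CCC`, an aldehyde beside an allene. I count the reacting atoms: C1, C9, O8, C2, C3, C7. Six atoms, closing one ring.

Now the forecaster's reasoning. The forecaster pictured one pericyclic step through that ring. It reasoned that the straight alkyne unit should make the ring harder to close than in the all-alkene relative. The barrier was therefore expected to lie a little above that relative's. The forecaster judged that the propyl group would change the barrier only slightly. On geometry, the forecaster expected a long forming contact between C1 and C7. It thought that the carbon-oxygen bond would be clearly stretched at the same point. On position, the forecaster reasoned that forming a carbonyl should release energy. It thought that this would pull the saddle point toward the reactant side. The forecaster argued that the bond reorganisation would still be substantial, so it concluded that the transition state should be called central.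

I commit to that as the expectation. Now I go through the calculation, item by item.

I start with geometry. How long is the new contact? The optimised saddle point has a C1-C7 distance of 2.21 Å at the transition state. On this length, the forecast of 2.20 Å for C1-C7 came out 0.01 Å too short, which counts as a hit. The path ends with a C1-C7 distance of 1.52 Å at the product end of the path.

Next bond. The ether link starts with an O8-C2 distance of 1.42 Å at the reactant end of the path. At the top I find an O8-C2 distance of 1.82 Å at the transition state. The forecast of 1.90 Å for O8-C2 came out 0.08 Å too long, which counts as a hit.

Now the energy. I need a convention before I quote one: unless something else is named, an energy here is an electronic energy at ωB97M-V/def2-TZVP on geometries from B3LYP-D3(BJ)/def2-SVP in the gas phase, and a barrier is counted from the reactant at its lowest located minimum. The climb comes out as a 33.1 kcal/mol barrier in electronic energy above the reactant at its lowest located minimum at ωB97M-V/def2-TZVP//B3LYP-D3(BJ)/def2-SVP in the gas phase. As for this height, the blind forecast of 32.0 kcal/mol for the barrier in electronic energy above the reactant at its lowest located minimum at ωB97M-V/def2-TZVP//B3LYP-D3(BJ)/def2-SVP in the gas phase came out 1.1 kcal/mol too low, which counts as a hit. Across the whole step the calculation gives a reaction energy of -19.3 kcal/mol in electronic energy between the separate, relaxed molecules of the two sides at ωB97M-V/def2-TZVP//B3LYP-D3(BJ)/def2-SVP in the gas phase. Along the way, the path has a single stage.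

The remaining question is how far the bonds have come at the top. I fix the meaning of the terms: bond orders are Wiberg bond orders in the IAO basis and charges are IAO charges, at B3LYP-D3(BJ)/def2-SVP. For the new bond, C1-C7 has covered 33% of the way to its product bond order at the transition state. For the ether bond, O8-C2 has covered 46% of the way to its product bond order. As a summary figure, the two forming and breaking bonds have made 40% of their change in bond order on average. Concerning where the saddle point lies, the blind forecast that the transition state would be central does not hold: the transition state is early.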